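`CC(C)[CH:4]=[C:1]=O.Fc1cc(F)cc([CH:5]=[O:8])c1>>CC(C)[C@@H:4]1[C:1](=O)[O:8][C@H:5]1c1cc(F)cc(F)c1`

`O=[C:1]=[CH:4]F.Fc1cc(F)cc([CH:5]=[O:8])c1>>O=[C:1]1[C@@H:4](F)[C@H:5](c2cc(F)cc(F)c2)[O:8]1`

The two reactions drawn here belong to one class: read from left to right, each is a [2+2] cycloaddition of a ketene with a carbonyl compound to a beta-lactone.

What stays the same in both reactions is the aldehyde partner: a benzene ring carrying a formyl group and two fluorine atoms, with each fluorine meta to the formyl group and meta to the other fluorine. Its carbonyl carbon is C5 and its carbonyl oxygen is O8. The other partner is a ketene with a single substituent. C1 is its central carbon, bonded to the ketene oxygen, and C4 is its end carbon, which carries one hydrogen and one group.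

The isopropyl member and the fluoro member make the same two new bonds. C4-C5 forms between the end carbon of the ketene and the aldehyde carbon, and C1-O8 forms between the central carbon of the ketene and the aldehyde oxygen. C4-C1 drops to a single bond, and C5-O8 drops to a single bond. As drawn, no pair of bonded atoms comes apart.

The one change is the group on C4. In the isopropyl member it is an isopropyl group, joined through its central carbon; in the fluoro member it is a single fluorine atom. In both, the group sits directly on an atom of the new C4-C5 bond.

Each product is a beta-lactone, a four-membered ring holding one oxygen. The ring runs C1, O8, C5, C4 and back to C1. C1 keeps its outer oxygen as the lactone carbonyl, C4 keeps its hydrogen and its group, and C5 keeps its hydrogen and the difluorophenyl ring. Both products are drawn with a set configuration at C4 and C5.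

Both members' barriers are counted from the separated molecules; a gap is called only where it is larger than 1.0 kcal/mol; all barriers here are electronic energies in the gas phase; no structure is optimised anew for either level: the geometries are those of B3LYP-D3(BJ)/def2-SVP.

At B3LYP-D3(BJ)/def2-SVP the calculation gives 16.4 kcal/mol for the isopropyl member and 5.9 kcal/mol for the fluoro member; the fluoro member's is the lower by 10.5 kcal/mol.

At ωB97M-V/def2-TZVP the barrier is 22.5 kcal/mol for the isopropyl member and 11.3 kcal/mol for the fluoro member: the two lie 11.2 kcal/mol apart, and the fluoro member has the lower barrier.

The isopropyl member's barrier moves by +6.1 kcal/mol from B3LYP-D3(BJ)/def2-SVP to ωB97M-V/def2-TZVP, the fluoro member's by +5.4 kcal/mol: the gap (the fluoro member's barrier less the isopropyl member's) goes from -10.5 kcal/mol to -11.2 kcal/mol and so moves by 0.7 kcal/mol.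

Among 461 counted pairs that 357 reactions of the class form, the sizes of the moves have these medians: 4.7 kcal/mol for a barrier, 0.7 kcal/mol for a gap; for eight of ten gaps the move is 1.5 kcal/mol or less; 338 of the pairs have a gap that is called at B3LYP-D3(BJ)/def2-SVP: at ωB97M-V/def2-TZVP the order is kept in 306 of these, turned round in 4 and too close to call in 28; this pair is one of those counted.

Where a further pair of the class comes in, what the gap is at B3LYP-D3(BJ)/def2-SVP serves as the estimate at ωB97M-V/def2-TZVP, and 1.5 kcal/mol is what eight of ten keep within; the barriers themselves move at least twice as far: 4.7 kcal/mol in the median against 0.7 kcal/mol; how true either level is lies outside these numbers.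

Here the gap moves by 0.7 kcal/mol and so lies within the 1.5 kcal/mol that eight of ten keep; the order of the two holds, with the fluoro member the lower at B3LYP-D3(BJ)/def2-SVP as at ωB97M-V/def2-TZVP.

How often such an estimate holds was counted on some computed cases of the class; for further cases it may hold less often.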